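Two bonds have to be made and one has to be broken in `C[O:1][C:8]COC(F)(F)F.C1CC1[SiH3:2]>>C[O:1][C@H:8](COC(F)(F)F)[SiH2:2]C1CC1`: C8-Si2 forms, C8-H2 forms, and Si2-H2 breaks. As drawn, from left to right, this step is an insertion of a singlet carbene into the Si-H bond of a hydrosilane. Partner A is `C[O:1][C:8]COC(F)(F)F`, which bears O1 and C8, and partner B is `[SiH3:2]C1CC1`, which bears Si2 and H2.

Look at what surrounds the reacting atoms. C8 has two neighbours as drawn: O1, which carries a methyl group, and a methylene carbon, which leads through a second oxygen to the trifluoromethyl group. Si2 carries a three-membered carbon ring and three hydrogens, and H2 is one of those hydrogens. In the product C8 has four neighbours: O1, the methylene carbon, Si2 and the former H2. So one carbon atom takes up both ends of the old Si2-H2 bond.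

That leaves several questions open. When the two partners meet, do silicon and hydrogen reach C8 in one motion, or does one of them get there well ahead of the other? What happens to the old bond at the top of the path? Which partner gives electrons? What does it cost to bend each one into shape? How high is the climb, and where does the step end?

Start with the geometry. Partner B starts out with an Si2-H2 distance of 1.50 Å at the reactant end of the path. The optimised transition state, with a single imaginary frequency of 117i cm-1, has C8-Si2 at 2.35 Å and C8-H2 at 2.09 Å and Si2-H2 at 1.53 Å at the transition state. The new bonds finish at a C8-Si2 distance of 1.92 Å at the product end of the path and a C8-H2 distance of 1.11 Å. What moves in that mode? C8-Si2 makes up 61% of the stretching of the three forming and breaking bonds in the imaginary mode, and C8-H2 makes up 38% of the stretching of the three forming and breaking bonds in the imaginary mode.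

Distances are one measure, and bond orders are another. By bond order is meant the Wiberg bond order in the IAO basis, by charge the IAO charge, at B3LYP-D3(BJ)/def2-SVP. The transition state has a C8-Si2 bond order of 0.32 at the transition state and a C8-H2 bond order of 0.12. Which of the new bonds has come further? At the transition state, C8-H2 is less advanced than C8-Si2. C8-Si2 has made 33% of its change in bond order at the transition state, and C8-H2 has made 12% of its change in bond order. For the old bond, Si2-H2 has made 15% of its change in bond order. At the transition state, C8-Si2 is further along than Si2-H2. O1 stays on C8 as drawn, and that link shows an O1-C8 bond order of 1.45 at the transition state. On average the three forming and breaking bonds stand at 20% of their change in bond order, and the transition state is early.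

On the electrons, partner A has given up 0.07 e of charge at the transition state, and partner B has taken up 0.07 e of charge at the transition state.

Now the cost. What follows is electronic energy at ωB97M-V/def2-TZVP on geometries from B3LYP-D3(BJ)/def2-SVP in the gas phase, with each barrier counted from the complex of the two partners, wherever nothing else is named. Bending partner A into shape comes with an electronic distortion energy of partner A of 1.5 kcal/mol at B3LYP-D3(BJ)/def2-SVP in the gas phase. Bending partner B comes with an electronic distortion energy of partner B of 4.7 kcal/mol at B3LYP-D3(BJ)/def2-SVP in the gas phase. Between the two bent partners stands an electronic interaction energy of -9.0 kcal/mol between the two distorted partners at the transition state at B3LYP-D3(BJ)/def2-SVP in the gas phase. For the climb itself, the calculation has a barrier of 2.1 kcal/mol at ωB97M-V/def2-TZVP//B3LYP-D3(BJ)/def2-SVP in the gas phase, in electronic energy, above the complex of the two partners. The step ends with a reaction energy of -71.0 kcal/mol at ωB97M-V/def2-TZVP//B3LYP-D3(BJ)/def2-SVP in the gas phase, in electronic energy, between the minima at the two ends of the path.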